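`C[C:10](=[O:4])[C:1](c1ncco1)=[C:9]=[O:5].C1C[C:6](=[O:8])C1>>C[C:10]1=[C:1](c2ncco2)[C:9](=[O:5])[O:8][C:6]2(CCC2)[O:4]1`

`CC[C:1](=[C:9]=[O:5])[C:10](C)=[O:4].C1C[C:6](=[O:8])C1>>CC[C:1]1=[C:10](C)[O:4][C:6]2(CCC2)[O:8][C:9]1=[O:5]`

Taken from left to right as drawn, each of the two reactions is a [4+2] cycloaddition of an alpha-oxoketene with a carbonyl compound to a 1,3-dioxin-4-one.

The oxazol-2-yl member and the ethyl member share one reactant, cyclobutanone, with C6 as its carbonyl carbon and O8 as its carbonyl oxygen. The other reactant is in each case an alpha-oxoketene: C1 stands between the ketene carbon C9, which bears O5, and the acetyl carbon C10, which bears O4. On the right-hand side of each reaction stands a single molecule, in which a six-membered ring shares one carbon with the four-membered ring of the former ketone. The atoms of the new ring, in sequence, are C10, C1, C9, O8, C6 and O4, and C6 is the shared carbon. Two bonds are present on the right-hand side that the left-hand side lacks: O4-C6 and C9-O8. No pair of atoms loses its bond entirely. Each of O4-C10, C1-C9 and C6-O8 drops to a single bond, and C10-C1 rises to a double bond. The one group that is changed is the substituent on C1: oxazol-2-yl in the oxazol-2-yl member, ethyl in the ethyl member. On the left-hand side it sits on C1 of the ketene unit; on the right-hand side it sits on C1 of the new ring. On both sides it stands directly on an atom whose bonds change, and next to C9, one end of the new bond C9-O8.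

Both reaction energies are defined alike: the difference between the separate, relaxed molecules of the two sides, with the left-hand side subtracted; the four reaction energies are electronic energies, computed at B3LYP-D3(BJ)/def2-SVP; in the solvent model no structure is relaxed again: reactants and products stand as optimised in the gas phase; a difference of 1.0 kcal/mol or less is too close to call; above that, the lower reaction energy is the more negative or less positive one.

In the gas phase the oxazol-2-yl member shows a reaction energy of -30.8 kcal/mol, the ethyl member one of -30.6 kcal/mol; the two differ by 0.2 kcal/mol: too close to call.

The oxazol-2-yl member has a reaction energy of -29.7 kcal/mol in a conductor-like polarizable continuum model of acetonitrile, the ethyl member one of -28.5 kcal/mol: a difference of 1.2 kcal/mol, and the oxazol-2-yl member lies lower.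

The ethyl member's reaction energy less the oxazol-2-yl member's equals the energy of an exchange on paper, in which the ethyl member's reaction runs forwards and the oxazol-2-yl member's backwards.

The step from the gas phase to the conductor-like model of acetonitrile changes the reaction energy of the oxazol-2-yl member by +1.1 kcal/mol and that of the ethyl member by +2.1 kcal/mol: the difference goes from +0.2 kcal/mol to +1.2 kcal/mol, a change of 1.0 kcal/mol.

Within the class (824 counted pairs from 468 reactions), 0.5 kcal/mol is the median size of a difference's change, 1.7 kcal/mol that of a reaction energy's shift; in eight pairs out of ten the change is 1.1 kcal/mol or less; of 551 pairs with a lower member in the gas phase, that member is still the lower in the conductor-like model of acetonitrile in 502, the other one in 1, and the call is too close in 48; the pairs counted for the class include this pair.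

In the case of one more pair from this class, the difference in the gas phase serves as the estimate in the conductor-like model of acetonitrile, to within 1.1 kcal/mol eight times out of ten; in 502 of the 551 ranked pairs the lower member stays the same; one reaction energy alone shifts by 1.7 kcal/mol in the median, at least double the 0.5 kcal/mol of a difference; the accuracy of the continuum model is not what these counts test.

This pair's own difference changes by 1.0 kcal/mol between the two settings, within the rule's 1.1 kcal/mol; and a ranking is possible in the conductor-like model of acetonitrile (the oxazol-2-yl member lower) but not in the gas phase.

How often such an estimate holds was counted on some computed cases of the class; for further cases it may hold less often.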